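The reactant `[H]/N=[C:7](\[N:2]=[C:1](N)N)[O:9]C` can be read as two carbon centres joined through one nitrogen. C7 carries an imine nitrogen with its hydrogen, the methoxy oxygen O9 and the bridging nitrogen N2. C1 is drawn with a double bond to N2 and bears two amino groups. In the product `C[O:9][C:1](N)(N)[N:2]=[C:7]=N` the methoxy group stands on C1, which now has four single bonds, and C7 sits between two double bonds to nitrogen. With labels the step is `[H]/N=[C:7](\[N:2]=[C:1](N)N)[O:9]C>>C[O:9][C:1](N)(N)[N:2]=[C:7]=N`. The bond C1-O9 forms and the bond C7-O9 breaks. As drawn, C1-N2 drops to a single bond and C7-N2 rises to a double bond. The reacting atoms C1, N2, C7 and O9 make up a ring of four atoms at the transition state.

What would one expect from these structures alone? The forecaster reasoned that C1 would take up the oxygen lone pair as the ring closes. It reasoned, mistakenly, that C7 should keep a firm grip on O9 through donation from its neighbouring imine nitrogen; such donation would in fact weaken the bond C7-O9. The forecaster concluded that the new bond to C1 would develop before the old bond to C7 gives way. The forecaster judged the product to be less stable than the conjugated reactant, so that the transition state should come late. The forecaster argued that breaking a strong carbon-oxygen bond and giving up conjugation in a small cyclic arrangement should be costly, and the barrier it guessed went with that reasoning. The forecaster thought that both bond events would share one saddle point, so that the path would run in one stage.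

Two conventions are needed for following the path. For the energies, the level is B3LYP-D3(BJ)/def2-SVP in the gas phase and the energies are given in electronic energy, unless something else is named; a barrier is counted from the minimum at the reactant end of the path. For the bonds, the bond orders are of Wiberg's kind, in the IAO basis and the charges are IAO charges.

The place to look is the oxygen O9 and its distances to the two carbon atoms. In the calculation, 26% into the stretch of the path in which the bonds change, the electronic energy at B3LYP-D3(BJ)/def2-SVP in the gas phase stands at 34.8 kcal/mol above the minimum at the reactant end of the path; C1-O9 is 2.12 Å long (bond order 0.09), C7-O9 is 1.45 Å long (0.87). Where along the way do the two carbon-oxygen bonds pass their midpoints? According to the computed bond orders, C1-O9 is half changed at 59% of the stretch of the path in which the bonds change, and C7-O9 is half changed at 58% of that stretch. Concerning the sequence, the blind forecast that C1-O9 would change before C7-O9 along the path does not hold: along the path C7-O9 and C1-O9 change together.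

The next question is where the top of the path stands. On the same scale, the transition state lies at 64% of the stretch of the path in which the bonds change. The blind forecast that the transition state would be late does not hold: judged by how far the bond changes have come, the transition state is central. The saddle point corresponds to a barrier in electronic energy above the minimum at the reactant end of the path at B3LYP-D3(BJ)/def2-SVP in the gas phase that comes to 55.1 kcal/mol. A single-point refinement on the same geometry yields a barrier in electronic energy above the minimum at the reactant end of the path at ωB97M-V/def2-TZVP//B3LYP-D3(BJ)/def2-SVP in the gas phase that comes to 53.8 kcal/mol. As to the height, the blind forecast of 43.0 kcal/mol for the barrier in electronic energy above the minimum at the reactant end of the path at B3LYP-D3(BJ)/def2-SVP in the gas phase lies 12.1 kcal/mol under the calculated value.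

Beyond the saddle point the same two distances remain the thing to watch, now close to the product end of the stretch. There, 98% into the stretch of the path in which the bonds change, the electronic energy at B3LYP-D3(BJ)/def2-SVP in the gas phase stands at 39.0 kcal/mol above the minimum at the reactant end of the path; C1-O9 is 1.48 Å long (bond order 0.85), C7-O9 is 2.25 Å long (0.04). On the profile as a whole, the blind forecast that the path would run in one stage holds: the path runs in one stage.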